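The question: how high is the barrier of the step `COC(=O)[CH:5]=[N+:3]=[N-:9].CC[CH:4]=[S:8]>>CC[C@H:4]1[N:9]=[N:3][C@H:5](C(=O)OC)[S:8]1` at each level of theory, and how far does each value lie from the one at the level of the geometry?

C5 carries a hydrogen and the ester group, and it is joined by a double bond to N3, which bears the terminal N9. N3 has the formal positive charge and N9 the formal negative one. C4 carries a hydrogen and an ethyl group, and it is joined by a double bond to S8. On the product side, C5-S8 and N9-C4 are new bonds, C5-N3 drops to a single bond and S8-C4 drops to a single bond, so a ring of five atoms closes. The step drawn here, read from left to right, is a 1,3-dipolar cycloaddition of a diazo compound to a thiocarbonyl group.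

At the saddle point the reacting atoms form a ring of five atoms. The saddle point and the minima on both sides were optimised at B3LYP-D3(BJ)/def2-SVP, and every other level is a single point on those geometries. How high is the barrier at the geometry's own level, what does each single point give, and how far does each value lie from the first?

The level is B3LYP-D3(BJ)/def2-SVP in the gas phase and the energies are given in electronic energy, unless something else is named; a barrier is counted from the separated molecules. The starting value for this step is a barrier in electronic energy above the separated molecules at B3LYP-D3(BJ)/def2-SVP in the gas phase that comes to 4.9 kcal/mol. The first single point gives a barrier in electronic energy above the separated molecules at B3LYP/def2-SVP//B3LYP-D3(BJ)/def2-SVP in the gas phase that comes to 12.1 kcal/mol. Two further single points come next, one basis set after the other, with a barrier in electronic energy above the separated molecules at M06-2X/6-31G(d)//B3LYP-D3(BJ)/def2-SVP in the gas phase that comes to 6.5 kcal/mol and then a barrier in electronic energy above the separated molecules at M06-2X/def2-TZVP//B3LYP-D3(BJ)/def2-SVP in the gas phase that comes to 9.6 kcal/mol. After them stands a barrier in electronic energy above the separated molecules at PBE0-D3(BJ)/def2-SVP//B3LYP-D3(BJ)/def2-SVP in the gas phase that comes to 3.6 kcal/mol. The series ends with a barrier in electronic energy above the separated molecules at ωB97X-D/def2-TZVP//B3LYP-D3(BJ)/def2-SVP in the gas phase that comes to 11.7 kcal/mol.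

Now the two sides of the step, in the same order. The starting value is a reaction energy of -25.4 kcal/mol in electronic energy between the separate, relaxed molecules of the two sides at B3LYP-D3(BJ)/def2-SVP in the gas phase, and next comes a reaction energy of -18.1 kcal/mol in electronic energy between the separate, relaxed molecules of the two sides at B3LYP/def2-SVP//B3LYP-D3(BJ)/def2-SVP in the gas phase. The two single points that form a pair give a reaction energy of -32.7 kcal/mol in electronic energy between the separate, relaxed molecules of the two sides at M06-2X/6-31G(d)//B3LYP-D3(BJ)/def2-SVP in the gas phase and a reaction energy of -27.6 kcal/mol in electronic energy between the separate, relaxed molecules of the two sides at M06-2X/def2-TZVP//B3LYP-D3(BJ)/def2-SVP in the gas phase. The remaining two give a reaction energy of -32.6 kcal/mol in electronic energy between the separate, relaxed molecules of the two sides at PBE0-D3(BJ)/def2-SVP//B3LYP-D3(BJ)/def2-SVP in the gas phase and a reaction energy of -26.9 kcal/mol in electronic energy between the separate, relaxed molecules of the two sides at ωB97X-D/def2-TZVP//B3LYP-D3(BJ)/def2-SVP in the gas phase.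

What remains is the size of each shift in the barrier. For the dispersion term, at B3LYP-D3(BJ)/def2-SVP, in electronic energy, the D3(BJ) dispersion term lowers the barrier, counted from the separated molecules, by 7.2 kcal/mol. For the next single point, set against B3LYP-D3(BJ)/def2-SVP, M06-2X/6-31G(d)//B3LYP-D3(BJ)/def2-SVP raises the barrier, counted from the separated molecules, by 1.6 kcal/mol, both in electronic energy in the gas phase. With the second basis set, set against B3LYP-D3(BJ)/def2-SVP, M06-2X/def2-TZVP//B3LYP-D3(BJ)/def2-SVP raises the barrier, counted from the separated molecules, by 4.7 kcal/mol, both in electronic energy in the gas phase. The next entry in the series is this: set against B3LYP-D3(BJ)/def2-SVP, PBE0-D3(BJ)/def2-SVP//B3LYP-D3(BJ)/def2-SVP lowers the barrier, counted from the separated molecules, by 1.3 kcal/mol, both in electronic energy in the gas phase. Finally, set against B3LYP-D3(BJ)/def2-SVP, ωB97X-D/def2-TZVP//B3LYP-D3(BJ)/def2-SVP raises the barrier, counted from the separated molecules, by 6.8 kcal/mol, both in electronic energy in the gas phase.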